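`O=C(C(F)(F)F)[C:9]1=[CH:8][CH2:3][CH2:4]1>>O=C(C(F)(F)F)[C:9]([CH:8]=[CH2:3])=[CH2:4]`

`Brc1ccc([C:9]2=[CH:8][CH2:3][CH2:4]2)cc1>>Brc1ccc([C:9]([CH:8]=[CH2:3])=[CH2:4])cc1`

Taken from left to right as drawn, each of the two reactions is an electrocyclic ring opening of a cyclobutene.

The single change between the two structures is the group on C9: the trifluoroacetyl member carries a trifluoroacetyl group there, the 4-bromophenyl member a 4-bromophenyl group. On the left-hand side of each reaction stands a cyclobutene, a four-membered ring of C3, C4, C8 and C9 with its double bond at C8-C9. On the right-hand side stands a diene, an open chain of the same four carbons in the sequence C3, C8, C9, C4. The bond changes are common to both members. C3-C4 breaks, and the ring is gone. C3-C8 rises to a double bond. C9-C4 rises to a double bond. C8-C9 drops to a single bond. On both sides, the changed group is bonded directly to C9, an atom whose bonds change. In the trifluoroacetyl member, the carbonyl carbon of the group is the atom joined to C9, and the three fluorines stand on the next carbon. In the 4-bromophenyl member, a carbon of the benzene ring is joined to C9, and the bromine stands further off, at the para position of that ring.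

Two reaction energies within 1.0 kcal/mol of each other are too close to call; otherwise the more negative one is named as the lower; the four reaction energies are electronic energies, computed at B3LYP-D3(BJ)/def2-SVP; a reaction energy is, for both members, the difference between the reactant and the product, each at its lowest located minimum, left-hand side subtracted from right-hand side; in the solvent model no structure is relaxed again: reactants and products stand as optimised in the gas phase. The trifluoroacetyl member's reaction energy in the gas phase amounts to -4.3 kcal/mol, the 4-bromophenyl member's to -5.9 kcal/mol; the 4-bromophenyl member's reaction energy is the lower of the two, by 1.6 kcal/mol. In a conductor-like polarizable continuum model of acetonitrile the reaction energy of the trifluoroacetyl member is -3.9 kcal/mol and that of the 4-bromophenyl member -6.2 kcal/mol: the 4-bromophenyl member is lower in reaction energy by 2.3 kcal/mol. The 4-bromophenyl member's reaction energy less the trifluoroacetyl member's equals the energy of an exchange on paper, in which the 4-bromophenyl member's reaction runs forwards and the trifluoroacetyl member's backwards. The shifts from the gas phase to the conductor-like model of acetonitrile are +0.4 kcal/mol (the trifluoroacetyl member) and -0.3 kcal/mol (the 4-bromophenyl member); the difference was -1.6 kcal/mol and becomes -2.3 kcal/mol: a change of 0.7 kcal/mol. In this class, where 177 pairs of 120 reactions are counted, a reaction energy shifts by 0.6 kcal/mol in the median, a difference by 0.3 kcal/mol (sizes only); eight in ten differences change by 0.7 kcal/mol at most; 114 pairs can be ranked in the gas phase, and in the conductor-like model of acetonitrile the ranking is unchanged in 107, reversed in none and lost, as too close, in 7; this pair is one of the pairs counted for the class. On a further pair from this class, no correction is applied: the difference in the gas phase is taken over in the conductor-like model of acetonitrile, and eight times out of ten that misses by 0.7 kcal/mol or less; the lower member stays the lower in 107 of 114 pairs that can be ranked; single reaction energies are shifted at least twice as much, 0.6 kcal/mol against 0.3 kcal/mol in the median; whether the continuum model is right in itself, these counts do not say. Carried over unchanged, this pair's difference would be off by 0.7 kcal/mol, within the 0.7 kcal/mol allowed; and the 4-bromophenyl member keeps the lower reaction energy from the gas phase to the conductor-like model of acetonitrile.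

How often such an estimate holds was counted on some computed cases of the class; for further cases it may hold less often.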